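The quinazoline of `Cc1c(C)[cH:3][c:4]2c(nc[n:9][c:6]2-[c:1]2[c:2]([F:7])ccc[cH:8]2)c1C#N`, case A, is a benzene ring fused to a pyrimidine ring, and the pyrimidine carbon C6 carries a fluorophenyl ring through the single bond C6-C1. The benzene half of that quinazoline bears methyl groups on adjacent carbons and a cyano group on the carbon beside them, and the carbon holding H3 is bonded to C4. The second molecule, `O=C(O)COc1c[cH:16][c:10]2c(c1)o[n:11][c:17]2-[c:13]1[cH:12]ccc[c:14]1F`, case B, is built on a benzisoxazole, a benzene ring fused to an isoxazole ring, whose carbon C17 carries its fluorophenyl ring through the single bond C17-C13. Its benzene half bears an oxyacetic acid group, an ether oxygen leading through a methylene carbon to a carboxylic acid, and the carbon holding H16 is bonded to C10. In both drawings the moving bond links a carbon of the fused system to a carbon of a fluorophenyl ring, and that bond is the only link between the rings.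

OrbMol v2 (a neural network potential) gave the geometries and energies. The motion turns each fluorophenyl ring about its single bond while every bond stays in place. The step, each time, is a turn around the bond that joins two aromatic rings, by way of the flat form. The atoms flanking the moving bond come first. Next to the axis of case A, C4 belongs to a fused ring, N9 is bare, C2 bears a fluorine and C8 bears a hydrogen. Around C17-C13 of case B, C14 bears a fluorine, C12 bears a hydrogen, C10 belongs to a fused ring and N11 is bare. Read across the drawings, the atoms correspond in pairs: C4 with C10, N9 with N11, C2 with C14 and C8 with C12. The difference at the moving part lies in the ring holding C6 or C17, a pyrimidine ring in case A and an isoxazole ring in case B, where N11 is bonded to the ring oxygen. The passage then sets these neighbours against each other edge by edge. Going through the plane brings C4 of case A past C8 and N9 past C2. At the top of the barrier C10 of case B faces C12 and N11 faces C14.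

The measure is gas-phase electronic energy, from the first minimum. The calculation returns a 13.2 kcal/mol barrier for case A and a barrier of 2.7 kcal/mol for case B. Each barrier comes from one starting conformer only. The path of the quinazoline can be followed through its angles, its bond and its contacts. The twist of one ring against the other of case A is about 60° in the starting form, 7° at the top of the barrier and about 65° in the final form. The dihedral angle C4-C6-C1-C2 of case A measures 171° at the top of the barrier. C6-C1 of case A moves from 1.49 Å through 1.50 Å at the top of the barrier to 1.49 Å. In the starting form the angle C4-C6-C1 of case A is 121°, at the top of the barrier 128°, in the final form 121°. H3 sits on the carbon bonded to C4, and H8 sits on C8. Where C4 of case A passes C8, the nearest approach is H3···H8 at 1.63 Å, and where N9 of case A passes C2, N9···F7 closes to 2.51 Å at the top of the barrier. The potential approximates ωB97M-V/def2-TZVPD. End minus start of case A comes to 0.0 kcal/mol, and the two count as level. A single transition state was computed in each molecule, and more may exist.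

The benzisoxazole runs through the same sequence of points. The twist of one ring against the other of case B is about 45° in the starting form, 0° at the top of the barrier and about 45° in the final form. H12 sits on C12, and H16 sits on the carbon bonded to C10. On the edge where C10 of case B faces C12, the closest contact at the top of the barrier is H16···H12 at 1.90 Å. The end of case B lies at 0.0 kcal/mol against the start, which counts as level.

Case B passes over a barrier 10.5 kcal/mol lower than that of case A. Outside the moving part, the methyl and cyano groups of case A and the oxyacetic acid group of case B sit on the benzene halves of their fused systems, and the pyrimidine and isoxazole rings carry different ring atoms. The molecules differ in more than the groups next to the axis.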